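Reading `[CH:7]#[N+:8][CH2-:6].CS/[CH:2]=[CH:9]/C>>CS[C@H:2]1[CH:7]=[N:8][CH2:6][C@@H:9]1C`, the bonds to make are C7-C2 and C6-C9, and C2-C9 drops to a single bond. The step drawn here, read from left to right, is a 1,3-dipolar cycloaddition of a nitrile ylide to an alkene. On the left stand two molecules. The nitrile ylide is a chain of three heavy atoms: C7 carries one hydrogen and a triple bond to N8, N8 bears the formal positive charge, and C6 is a methylene end with the formal negative charge. The alkene has a trans double bond between C2 and C9. C2 carries one hydrogen and a methylthio group, attached through sulfur; C9 carries one hydrogen and a methyl group. On the right stands one neutral molecule, a five-membered ring of C2, C7, N8, C6 and C9. The triple bond at C7 is a double bond in this ring. C2 and C9 are both stereocentres in the product as drawn. Both levels are run on one set of geometries, from B3LYP-D3(BJ)/def2-SVP; a reaction energy is the difference between the separate, relaxed molecules of the two sides; all energies are electronic energies in the gas phase. The reaction energy of this step is -60.9 kcal/mol at B3LYP/def2-SVP, -68.6 kcal/mol at B3LYP-D3(BJ)/def2-SVP; that is a shift of -7.7 kcal/mol. Over 262 counted steps of this class, the same change of level shifts the reaction energy by -7.4 kcal/mol in the median, by -9.0 kcal/mol to -6.1 kcal/mol in eight of ten; among those counted, this step lies inside that span. Given a further step of the class, the estimate of the reaction energy at B3LYP-D3(BJ)/def2-SVP is the value at B3LYP/def2-SVP less 7.4 kcal/mol, give or take 1.6 kcal/mol, as far as that span reaches from the median; what the margin covers is the shift's spread among the counted steps, not the error of either level. This step by the rule: -60.9 kcal/mol less 7.4 kcal/mol comes to -68.3 kcal/mol; the value computed at B3LYP-D3(BJ)/def2-SVP is -68.6 kcal/mol, 0.3 kcal/mol away, inside the margin.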